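Structures before anything else. The step as drawn is `COC(=O)[N:5]=[N+:7]=[N-:4].CO[C:9]#[C:8]C>>COC(=O)[n:5]1[n:7][n:4][c:9](OC)[c:8]1C`. I read the azide. N5 carries the ester group: a carbonyl carbon with a methoxy group on it. N5 is joined to N7, and N7 to N4. N7 bears the positive formal charge, N4 the negative one, and N4 carries no other group. Now the alkyne. C9 carries a methoxy group through its oxygen. C8 carries a methyl group. A triple bond joins C8 and C9. Each alkyne carbon has one group, and the two groups differ.

Now the right side. The product holds a five-membered ring of three nitrogens and two carbons. I trace it atom by atom: N5, N7, N4, C9, C8, and back to N5. The ester group stays on N5. The methoxy group stays on C9, the methyl group on C8. Two bonds form: N5-C8 and N4-C9. That pairs the nitrogen with the ester group and the carbon with the methyl group. It also pairs the end of the azide that carries no group and the carbon with the methoxy group. Every atom of both molecules stands in the product.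

As drawn, from left to right, this step is a 1,3-dipolar cycloaddition of an azide to an alkyne.

I want two things now: how high the barrier stands, and where the transition state lies on the path. I settle the terms. The setting, unless another is named: electronic energy, B3LYP-D3(BJ)/def2-SVP, the gas phase, with a barrier measured from the complex of the two partners. For the bonds, by bond order is meant the Wiberg bond order in the IAO basis.

My eye goes to N5 with C8, and to N4 with C9: the point at 2% of the stretch of the path in which the bonds change has an electronic energy at B3LYP-D3(BJ)/def2-SVP in the gas phase of 18.8 kcal/mol above the complex of the two partners, with 2.49 Å for N5-C8 (bond order 0.07), 2.53 Å for N4-C9 (0.08).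

How high is the barrier? The calculation gives a barrier of 24.2 kcal/mol in electronic energy above the complex of the two partners at B3LYP-D3(BJ)/def2-SVP in the gas phase. Beside it stands a barrier of 28.8 kcal/mol in electronic energy above the complex of the two partners at ωB97M-V/def2-TZVP//B3LYP-D3(BJ)/def2-SVP in the gas phase.

Where does the transition state lie? 27% of the stretch of the path in which the bonds change lies before the transition state.

How far have the two forming bonds come there? Early or late is judged here by the bond orders: on average the two forming bonds have come 21% of their way at the transition state (early under 40%, late over 60%), which makes it early; the place on the way, in per cent of the stretch, is a second measure.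

Now I look at N5-C8 and N4-C9 once more: the point at 97% of the stretch of the path in which the bonds change has an electronic energy at B3LYP-D3(BJ)/def2-SVP in the gas phase of 44.0 kcal/mol below the complex of the two partners, with 1.53 Å for N5-C8 (bond order 1.07), 1.38 Å for N4-C9 (1.21).

The path goes on beyond the point at 97% of that stretch: the energy there is still 24.0 kcal/mol above the minimum at the product end of the path. For the whole step the calculation puts down a reaction energy of -68.0 kcal/mol in electronic energy between the minima at the two ends of the path at B3LYP-D3(BJ)/def2-SVP in the gas phase.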